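Start with the bonds, and read them off the reaction as drawn: `CC(=O)c1cn[c:5]([N:3]=[N+:2]=[N-:6])[n:9]c1>>CC(=O)c1cn[c:5]2[n:3][n:2][n:6][n:9]2c1`. One new bond has to be made, N9-N6, and it joins the end nitrogen of the azide group to the ring nitrogen beside C5. Nothing has to be broken. C5-N3 gains double-bond character, while N2-N3 and N2-N6 go from double bonds to aromatic ones. Look at the formal charges on the left: N2 carries the positive one and N6 the negative one. On the right, both charges are gone. Now count the atoms: C5, N3, N2, N6 and N9 make a five-membered ring, fused to the six-membered ring through C5 and N9. The acetyl group stands on the six-membered ring on both sides of the arrow.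

The step drawn here, read from left to right, is an azide-tetrazole ring closure.

What do you want to know next? Two things: how high the saddle point lies, and where the product lies relative to the reactant. Then a third question: how much do those numbers differ from level to level? The saddle point and the minima on both sides were optimised at B3LYP-D3(BJ)/def2-SVP, and every other level you meet today is a single point on those structures. Energies are given in electronic energy at B3LYP-D3(BJ)/def2-SVP in the gas phase, unless something else is named, and a barrier is counted from the reactant at its lowest located minimum.

So how high is the climb? The calculation gives a 24.6 kcal/mol barrier in electronic energy above the reactant at its lowest located minimum at B3LYP-D3(BJ)/def2-SVP in the gas phase. And the product side? Here you get a reaction energy in electronic energy between the separate, relaxed molecules of the two sides at B3LYP-D3(BJ)/def2-SVP in the gas phase that comes to 7.0 kcal/mol.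

Now keep the structures and change the level. What barrier comes out? You have a 22.3 kcal/mol barrier in electronic energy above the reactant at its lowest located minimum at B3LYP/6-31G(d)//B3LYP-D3(BJ)/def2-SVP in the gas phase. Set against B3LYP-D3(BJ)/def2-SVP, B3LYP/6-31G(d)//B3LYP-D3(BJ)/def2-SVP lowers the barrier, counted from the reactant at its lowest located minimum, by 2.3 kcal/mol, both in electronic energy in the gas phase. And the two sides of the reaction? This single point returns a reaction energy in electronic energy between the separate, relaxed molecules of the two sides at B3LYP/6-31G(d)//B3LYP-D3(BJ)/def2-SVP in the gas phase that comes to 4.6 kcal/mol.

Turn to the next level and ask the same questions. For the climb, you read a 24.8 kcal/mol barrier in electronic energy above the reactant at its lowest located minimum at PBE0-D3(BJ)/def2-SVP//B3LYP-D3(BJ)/def2-SVP in the gas phase. Set against B3LYP-D3(BJ)/def2-SVP, PBE0-D3(BJ)/def2-SVP//B3LYP-D3(BJ)/def2-SVP moves the barrier, counted from the reactant at its lowest located minimum, by 0.2 kcal/mol, which counts as about the same, both in electronic energy in the gas phase. For the two sides, you read a reaction energy in electronic energy between the separate, relaxed molecules of the two sides at PBE0-D3(BJ)/def2-SVP//B3LYP-D3(BJ)/def2-SVP in the gas phase that comes to 3.0 kcal/mol.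

One level remains. What does it give for the saddle point? It gives a 25.8 kcal/mol barrier in electronic energy above the reactant at its lowest located minimum at ωB97X-D/def2-TZVP//B3LYP-D3(BJ)/def2-SVP in the gas phase. Set against B3LYP-D3(BJ)/def2-SVP, ωB97X-D/def2-TZVP//B3LYP-D3(BJ)/def2-SVP raises the barrier, counted from the reactant at its lowest located minimum, by 1.2 kcal/mol, both in electronic energy in the gas phase. And for the product side, you find a reaction energy in electronic energy between the separate, relaxed molecules of the two sides at ωB97X-D/def2-TZVP//B3LYP-D3(BJ)/def2-SVP in the gas phase that comes to 3.2 kcal/mol.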